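Student: What happens in `C[C:6](=[O:4])/[C:2](C)=[C:9](\C)N>>C[C:6]1=[C:2](C)[C:9](C)(N)[O:4]1`, and how far does the barrier of this step depend on the way it is calculated?

Tutor: Start with the bonds to be made and broken: C9-O4 is the one new bond, while C2-C9, C6-C2 and C6-O4 stay in place with a changed order. In this step a carbon-oxygen bond forms, a carbon-carbon single bond becomes a double bond, a carbon-carbon double bond becomes a single bond and a carbon-oxygen double bond becomes a single bond; the steps of its class, steps that start from one molecule, taken from a public data set and computed anew, all share this pattern of bonds between the same elements. In the steps of one class the same bonds change and the same ones share an atom; the members have at most 9 non-hydrogen atoms.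

Now take the molecule atom by atom. The reactant is an open chain in which O4, C6, C2 and C9 stand in a row. O4 is a carbonyl oxygen at one end of that row and bears nothing else. C6 carries a methyl group beside its double bond to O4 and is joined by a single bond to C2. C2 carries a methyl group of its own and is double-bonded to C9. C9, at the other end of the row, carries a methyl group and an amino group. At the saddle point the reacting atoms form a ring of four atoms. C2-C9 drops to a single bond, C6-C2 rises to a double bond, and C6-O4 drops to a single bond. What is new in the product is a ring of four atoms, closed through O4, in which C9 now bears O4, C2, its methyl group and its amino group, all by single bonds.

Counted from the minimum at the reactant end of the path: electronic energies, gas phase, geometries from B3LYP-D3(BJ)/def2-SVP throughout. -3.2 kcal/mol: by so much this step's barrier moves from M06-2X/def2-TZVP, 36.4 kcal/mol, to ωB97M-V/def2-TZVP, 33.2 kcal/mol. For that change the class's median is -2.5 kcal/mol over 123 steps computed alike; eight of ten lie between -3.0 kcal/mol and -2.0 kcal/mol; this step lies under the lower end of that span. What carries over to a next step computed alike is the barrier at M06-2X/def2-TZVP plus the class's median, with an allowance of 0.5 kcal/mol, as an estimate of the barrier at ωB97M-V/def2-TZVP: of the steps counted, eight of ten or more bear that out. If nothing is added, this step's barrier at M06-2X/def2-TZVP is 3.2 kcal/mol off the one at ωB97M-V/def2-TZVP; with the median added the sum reads 33.9 kcal/mol and misses by 0.7 kcal/mol: outside the allowance. This step is itself among the 123 steps counted.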